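The alkyne `C[C:3]#[C:2]c1ccoc1` carries a methyl group on C3 and a furyl ring on C2. Its partner `[CH:8]#[N+:4][NH-:9]` has one hydrogen on C8 and one on N9, with N4 between them; N4 is drawn with a formal positive charge and N9 with a formal negative one. The reaction as drawn is `[CH:8]#[N+:4][NH-:9].C[C:3]#[C:2]c1ccoc1>>C[c:3]1[nH:9][n:4][cH:8][c:2]1-c1ccoc1`.

The step drawn here, read from left to right, is a 1,3-dipolar cycloaddition of a nitrile imine to an alkyne.

Which bonds have to change? Two bonds form, C8-C2 and N9-C3, and no bond breaks. The atoms C8, N4, N9, C3 and C2 end up in one ring of the product `C[c:3]1[nH:9][n:4][cH:8][c:2]1-c1ccoc1`, with the methyl group on C3 and the furyl ring on C2.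

What should the transition state look like from these structures? The forecaster reasoned that C8 was the softer, more nucleophilic end of the dipole. It reasoned that conjugation of the furyl ring with C2 would help the new carbon-carbon bond along. The forecaster concluded that C8-C2 would be further along than N9-C3 at the transition state. The forecaster judged that C8-C2 would be the shorter distance and that N9-C3 would trail it. For the barrier, the forecaster reasoned that the linear dipole would reach a cyclic geometry at small cost. It argued that neither alkyne carbon would suffer a strong penalty from its group. The forecaster inferred a figure for the barrier from these points.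

How long are the forming bonds at the saddle point? The optimised structure has lengths of 2.31 Å for C8-C2 and 2.42 Å for N9-C3 at the transition state, and it shows a single imaginary frequency of 394i cm-1. The blind forecast of 2.20 Å for C8-C2 at the transition state is 0.11 Å shorter than the calculated value and counts as a hit. Turning to N9-C3, the forecast of 2.55 Å for N9-C3 is 0.13 Å longer than the calculated value and counts as a hit. The path ends at a C8-C2 distance of 1.42 Å at the product end of the path and an N9-C3 distance of 1.36 Å.

How far has each bond come? By bond order is meant the Wiberg bond order in the IAO basis, by charge the IAO charge, at B3LYP-D3(BJ)/def2-SVP. The forming bonds stand at C8-C2 with a bond order of 0.23 at the transition state and N9-C3 with a bond order of 0.19. Inside the partners the calculation has N4-N9 with a bond order of 1.49, C8-N4 with a bond order of 2.12 and C2-C3 with a bond order of 2.50. C8-C2 has covered 18% of the way to its product bond order, and N9-C3 has covered 15% of the way to its product bond order. The blind forecast that C8-C2 would be further along than N9-C3 at the transition state does not hold: at the transition state, C8-C2 and N9-C3 are about equally far along. The saddle point is early, and the path runs in one stage.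

How high is the climb, and where does the step end? The setting, unless another is named: enthalpy, ωB97M-V/def2-TZVP//B3LYP-D3(BJ)/def2-SVP, the gas phase, with a barrier measured from the complex of the two partners. The calculation gives a barrier of 15.1 kcal/mol at ωB97M-V/def2-TZVP//B3LYP-D3(BJ)/def2-SVP in the gas phase, in enthalpy, above the complex of the two partners. The blind forecast of 12.0 kcal/mol for the barrier in enthalpy above the complex of the two partners at ωB97M-V/def2-TZVP//B3LYP-D3(BJ)/def2-SVP in the gas phase lies 3.1 kcal/mol under the calculated value. The step closes with a -100.9 kcal/mol reaction energy at ωB97M-V/def2-TZVP//B3LYP-D3(BJ)/def2-SVP in the gas phase, in enthalpy, between the minima at the two ends of the path.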